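`C[Se@@:9]([CH2:6][C:7](c1ccccc1)=[CH2:4])=[O:1]`

C4-O1 has to form and C6-Se9 has to break in the reaction `C[Se@@:9]([CH2:6][C:7](c1ccccc1)=[CH2:4])=[O:1]>>C[Se:9][O:1][CH2:4][C:7](c1ccccc1)=[CH2:6]`. The step drawn here, read from left to right, is a [2,3]-sigmatropic rearrangement of an allylic sulfoxide or selenoxide (the Mislow-Evans type). The reactant is a selenoxide: Se9 carries a methyl group, the doubly bonded O1 and the methylene carbon C6, and it is drawn as a stereocentre of defined configuration. C6 is joined to C7, which bears a phenyl group and is double-bonded to the terminal methylene carbon C4. The new bond C4-O1 forms between the selenoxide oxygen and that terminal alkene carbon, while C6-Se9 breaks at the other end of the three-carbon unit. C7-C6 rises to a double bond, which makes C6 the terminal methylene carbon of the product. C4-C7 drops to a single bond, and Se9-O1 drops to a single bond as well. At the saddle point, the reacting atoms O1, Se9, C6, C7 and C4 form a ring of five atoms. In the product, Se9 is bonded to the methyl group and O1 alone, and no configuration is drawn at selenium. Barriers are heights above the reactant at its lowest located minimum; a solvent model enters by single points alone, on the geometries optimised in the gas phase; the level is B3LYP-D3(BJ)/def2-SVP throughout, and the kind of energy is electronic. The barrier of this step is 9.4 kcal/mol in the gas phase, 10.9 kcal/mol in a conductor-like polarizable continuum model of toluene: the change of medium shifts the barrier by +1.5 kcal/mol. In the class as counted, 157 steps, the barrier shifts by a median of +1.5 kcal/mol, in eight of ten steps by +1.0 kcal/mol to +1.8 kcal/mol; this step belongs to those counted and lies within that span. Should a further step of the class come up, add 1.5 kcal/mol to its barrier in the gas phase to estimate the one in the conductor-like model of toluene, the margin being 0.5 kcal/mol, the farthest that the span runs from its median; the margin takes up the spread of the shift: how near a continuum model comes to a real solvent is another matter. For the step at hand, 9.4 kcal/mol plus 1.5 kcal/mol gives 10.9 kcal/mol, the very value computed in the conductor-like model of toluene, to the tenth; the barrier in the gas phase, left as it is, lies 1.5 kcal/mol from the value computed in the conductor-like model of toluene. B3LYP-D3(BJ)/def2-SVP puts this step's gas-phase barrier too low: on the same geometries ωB97M-V/def2-TZVP gives 17.6 kcal/mol.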